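Which bonds have to be made and broken in `CS/[CH:4]=[CH:9]/[C:2](C)=[CH2:8].CCOC(=O)[C:3]#[CH:5]>>CCOC(=O)[C:3]1=[CH:5][CH2:8][C:2](C)=[CH:9][C@H:4]1SC`, and what does the calculation give for this step?

As drawn, from left to right, this step is a Diels-Alder reaction with an alkyne as the dienophile. Turning an acyl group about its bond to the alkyne carbon can give more than one saddle point, and only one of them is given here, so its barrier is not shown to be the lowest; in a check of twelve reactions of ester and ketone alkynes (b3lyp-d3bj with def2-svp, three starts each, one group turned) two or three were found, the next about as high as the lowest on ten.

Two bonds have to be made, C8-C5 and C4-C3, and no bond is broken outright. C2-C9 rises to a double bond, C8-C2 and C9-C4 each drop to a single bond, and C5-C3, triple on the left, is double on the right. The left side holds two molecules. One is the diene, a chain of the four carbons C4, C9, C2 and C8, with double bonds at C9-C4 and C8-C2 and a methyl group on C2; the double bond at C9-C4 is drawn trans. The other is the ethyl ester of propiolic acid, with its triple bond between C3 and C5. The right side holds one molecule, a six-membered ring of C3, C5, C8, C2, C9 and C4, whose two double bonds are separated by C8 and C4. At the reacting atoms, C4 carries a methylthio group and one hydrogen, C8 is a methylene end, C3 carries the ester group and C5 carries one hydrogen. C4 is the one stereocentre of the product, and one configuration is drawn.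

Electronic energies in the gas phase are used throughout; the geometries come from B3LYP-D3(BJ)/def2-SVP and stay the same at both levels; a reaction energy is the difference between the separate, relaxed molecules of the two sides. At M06-2X/def2-TZVP this step's reaction energy is -68.6 kcal/mol; at ωB97M-V/def2-TZVP it is -71.7 kcal/mol; the shift is -3.1 kcal/mol. For this class (393 counted steps), the shift has a median of -3.6 kcal/mol, eight of ten from -4.7 kcal/mol to -2.4 kcal/mol; this step is among those counted and lies inside that span. Given a further step of the class, the class's rule gives that step's reaction energy at ωB97M-V/def2-TZVP as the one at M06-2X/def2-TZVP less 3.6 kcal/mol, with a margin of 1.2 kcal/mol, that span's farthest reach from its median; what the margin covers is the shift's spread among the counted steps, not the error of either level. This step by the rule: -68.6 kcal/mol less 3.6 kcal/mol comes to -72.2 kcal/mol, where ωB97M-V/def2-TZVP gives -71.7 kcal/mol; the difference, 0.5 kcal/mol, is inside the margin; taken over unchanged, the value at M06-2X/def2-TZVP would lie 3.1 kcal/mol from the one at ωB97M-V/def2-TZVP.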